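`Br[C:3]([CH:9]=[CH2:5])=[CH2:6].COC(=O)[CH:8]=[O:1]>>COC(=O)[C@@H:8]1[CH2:5][CH:9]=[C:3](Br)[CH2:6][O:1]1`

`Br[C:3]([CH:9]=[CH2:5])=[CH2:6].C1CC1[CH:8]=[O:1]>>Br[C:3]1=[CH:9][CH2:5][C@H:8](C2CC2)[O:1][CH2:6]1`

As drawn, from left to right, either reaction is a hetero-Diels-Alder reaction of a diene with a heterodienophile.

The methoxycarbonyl member and the cyclopropyl member differ in one group, the group on C8: an ester group in the methoxycarbonyl member, a three-membered carbon ring in the cyclopropyl member. The diene is the same in both, with double bonds C3-C6 and C5-C9 joined through the single bond C9-C3, and with bromine on C3. The heterodienophile of the methoxycarbonyl member is methyl glyoxylate; that of the cyclopropyl member is cyclopropanecarbaldehyde. Each offers an aldehyde carbon, C8, double-bonded to the oxygen O1. In both reactions two bonds form, C5-C8 and C6-O1, and no bond breaks. C8-O1, C5-C9 and C3-C6 each drop to a single bond, and C9-C3 rises to a double bond. The changed group is attached directly to C8, an atom that gains a bond, and none of its own atoms is a reacting atom. Each product is a six-membered ring of O1, C8, C5, C9, C3 and C6, with one oxygen in the ring, bromine on the ring carbon C3, and the varied group on C8.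

Two barriers that lie 1.0 kcal/mol or less apart count as too close to call; either member's barrier starts from the separated molecules; the kind of energy and the medium stay the same throughout: electronic energy, in the gas phase; both levels are asked on one set of geometries, optimised at B3LYP-D3(BJ)/def2-SVP.

At M06-2X/def2-TZVP the barrier is 18.9 kcal/mol for the methoxycarbonyl member and 29.4 kcal/mol for the cyclopropyl member: the two lie 10.5 kcal/mol apart, and the methoxycarbonyl member has the lower barrier.

At ωB97M-V/def2-TZVP, the methoxycarbonyl member has a barrier of 19.2 kcal/mol and the cyclopropyl member one of 29.3 kcal/mol; the methoxycarbonyl member's is the lower by 10.1 kcal/mol.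

The methoxycarbonyl member's barrier moves by +0.3 kcal/mol from M06-2X/def2-TZVP to ωB97M-V/def2-TZVP, the cyclopropyl member's by -0.1 kcal/mol; the gap between the two, counted as the cyclopropyl member's barrier less the methoxycarbonyl member's, changes from +10.5 kcal/mol to +10.1 kcal/mol, by 0.4 kcal/mol.

With 527 pairs of 530 reactions of this class counted, a single barrier moves by a median of 0.5 kcal/mol, the gap of a pair by a median of 0.2 kcal/mol, signs left aside; eight of ten gaps keep within 0.4 kcal/mol; of the 379 pairs whose gap is called at M06-2X/def2-TZVP, the order is kept at ωB97M-V/def2-TZVP by 361, turned round by none and too close to call for 18; this pair is among those counted.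

With a further pair of the class in view, carry the gap over from M06-2X/def2-TZVP to ωB97M-V/def2-TZVP unchanged and allow 0.4 kcal/mol, which covers eight cases of ten; a single barrier is another matter: its median move, 0.5 kcal/mol, is at least twice the gap's, 0.2 kcal/mol; how true either level is lies outside these numbers.

This pair's gap moves by 0.4 kcal/mol, within the 0.4 kcal/mol that eight of ten keep; the pair's order holds: the methoxycarbonyl member has the lower barrier at M06-2X/def2-TZVP and at ωB97M-V/def2-TZVP.

How often such an estimate holds was counted on some computed cases of the class; for further cases it may hold less often.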